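Notes to self on one step, forecast first, calculation second. The forecaster saw the structures, the bonds that change, the level and the medium, and it saw no number from the calculation.

The step as drawn: `C[C:5](=[O:7])[C:2](c1ccncc1)=[C:8]=[O:9].[CH2:1]=[O:6]>>C[C:5]1=[C:2](c2ccncc2)[C:8](=[O:9])[O:6][CH2:1][O:7]1`.

As drawn, from left to right, this step is a [4+2] cycloaddition of an alpha-oxoketene with a carbonyl compound to a 1,3-dioxin-4-one.

Partner A is `C[C:5](=[O:7])[C:2](=[C:8]=[O:9])c1ccncc1`, which bears C2, C5, O7, C8 and O9, and partner B is `[CH2:1]=[O:6]`, which bears C1 and O6.

Reading the drawing: C5 bears the methyl group and the carbonyl oxygen O7, C2 bears the pyridine ring, and C8 is the ketene carbon, double-bonded to both C2 and O9. The four atoms O7, C5, C2 and C8 make a chain, and the two atoms of partner B bridge its ends. The product, `C[C:5]1=[C:2](c2ccncc2)[C:8](=[O:9])[O:6][CH2:1][O:7]1`, is a six-membered ring. O7-C1 and C8-O6 form, C5-C2 rises to a double bond, and O7-C5, C2-C8 and C1-O6 each drop to a single bond.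

Now the forecast. The forecaster reasoned that C8 would be strongly electrophilic and that O6 would be the natural nucleophilic partner. It expected C8-O6 to form ahead of O7-C1 and to be the shorter of the two at the saddle point. The forecaster argued that the pyridine ring on C2 would make O7 slightly less electron-rich and that this would widen the gap between the two bonds. The forecaster thought that the in-plane orbitals of the ketene would keep the electronic barrier in check and that the main cost would be the entropy of bringing two molecules together. The forecaster concluded that the transition state would be central overall, with one bond largely formed and the other only beginning. From there the forecaster inferred one figure for the free-energy barrier and one distance for each forming bond.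

Now the calculation. It locates a saddle point with a single imaginary frequency of 185i cm-1, and the path runs in one stage.

Geometry comes next. The optimised saddle point has C8-O6 measuring 2.15 Å at the transition state, and the forecast of 1.85 Å for C8-O6 was 0.30 Å too short. Next comes O7-C1 measuring 2.16 Å. The forecast of 2.25 Å for O7-C1 was 0.09 Å too long, which counts as a hit. For scale, the ring in the product has O7-C1 measuring 1.41 Å at the product end of the path and C8-O6 measuring 1.38 Å.

Then the question of how far the bonds have come. Charges are IAO charges and bond orders are Wiberg bond orders in the IAO basis, at B3LYP-D3(BJ)/def2-SVP. The two new bonds carry O7-C1 with a bond order of 0.18 at the transition state and C8-O6 with a bond order of 0.18. Along the old chain the saddle point has C5-C2 with a bond order of 1.14, C2-C8 with a bond order of 1.44 and O7-C5 with a bond order of 1.66. Of the stretching of the two forming bonds in the imaginary mode, C8-O6 makes up 67%. At the transition state, O7-C1 and C8-O6 are about equally far along. The forecast that C8-O6 would run ahead, with one bond largely formed and the other only beginning, does not hold. On average the two forming bonds stand at 17% of their change in bond order at the transition state. The blind forecast that the transition state would be central does not hold: the transition state is early.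

Between the molecules, the calculation places a net charge of -0.01 e on partner A at the transition state and a net charge of 0.01 e on partner B at the transition state. On the orbitals, the gap from the HOMO of partner B to the LUMO of partner A at B3LYP-D3(BJ)/def2-SVP, 5.4 eV, is smaller than the gap from the HOMO of partner A to the LUMO of partner B at B3LYP-D3(BJ)/def2-SVP, 5.7 eV.

Now the costs. Before any energy, the convention: unless something else is named, an energy here is a free energy (low modes after Grimme, 1 atm) at B3LYP-D3(BJ)/def2-TZVP on geometries from B3LYP-D3(BJ)/def2-SVP in the gas phase, and a barrier is counted from the separated molecules. The electronic distortion energy of partner A at B3LYP-D3(BJ)/def2-SVP in the gas phase, 13.1 kcal/mol, is larger than that of partner B, 1.3 kcal/mol. Against that stands an electronic interaction energy of -12.7 kcal/mol between the two distorted partners at the transition state at B3LYP-D3(BJ)/def2-SVP in the gas phase. Over the whole step the calculation has a reaction energy of -11.5 kcal/mol in free energy (low modes after Grimme, 1 atm) between the separate, relaxed molecules of the two sides at B3LYP-D3(BJ)/def2-TZVP//B3LYP-D3(BJ)/def2-SVP in the gas phase.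

Last, the height of the climb. The barrier in free energy (low modes after Grimme, 1 atm) above the separated molecules in the gas phase, always with the saddle point and the minima on both sides as optimised at B3LYP-D3(BJ)/def2-SVP, comes to 15.5 kcal/mol at B3LYP-D3(BJ)/def2-SVP, 20.1 kcal/mol at M06-2X/6-311+G(d,p), 17.5 kcal/mol at ωB97X-D/def2-SVP, 20.5 kcal/mol at ωB97X-D/def2-TZVP and 18.3 kcal/mol at B3LYP-D3(BJ)/def2-TZVP. The blind forecast of 20.0 kcal/mol for the barrier in free energy (low modes after Grimme, 1 atm) above the separated molecules at B3LYP-D3(BJ)/def2-TZVP//B3LYP-D3(BJ)/def2-SVP in the gas phase was 1.7 kcal/mol too high, which counts as a hit. For steps of this kind the more reliable ωB97M-V/def2-TZVP puts the reaction energy about 6 kcal/mol lower than B3LYP-D3(BJ)/def2-TZVP does, which would make it about -18 kcal/mol in free energy for this step.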